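Two bonds have to be made in `[Cl:1][C:7][Cl:6].C[Si](C)(C)CC[C:2]#[CH:9]>>C[Si](C)(C)CC[C:2]1=[CH:9][C@:7]1([Cl:1])[Cl:6]`: C7-C9 and C7-C2. Neither of them exists on the left, and no bond has to be broken as drawn. Both new bonds end on C7, the carbene carbon of `[Cl:1][C:7][Cl:6]`, which carries Cl1 and Cl6 and has no other neighbour. The other ends, C9 and C2, are the two carbons of the triple bond in `[CH:9]#[C:2]CC[Si](C)(C)C`. C9 is the terminal carbon and carries the hydrogen; C2 carries the two-carbon chain that ends in the trimethylsilyl group. The triple bond C9-C2 of the left side is drawn as a double bond on the right. The chain and the silicon stay untouched as drawn. The structure on the right, `C[Si](C)(C)CCC1=CC1(Cl)Cl`, holds a three-membered ring, and its saturated ring carbon bears both chlorine atoms.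

The step drawn here, read from left to right, is an addition of a singlet carbene to an alkyne (a cyclopropene forms).

One carbon atom has to take up two new partners, so the drawn structures pose several questions. How high is the barrier on the way to the ring? Where on the path does the transition state lie? Do C7-C9 and C7-C2 change together, or does one of them change first?

To follow the two bonds, their lengths and bond orders serve as the measure, with the energy beside them. The level is B3LYP-D3(BJ)/def2-SVP in the gas phase and the energies are given in electronic energy, unless something else is named; a barrier is counted from the complex of the two partners. The bond orders are of Wiberg's kind, in the IAO basis and the charges are IAO charges.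

The place to look is the pair of distances from C7 to C9 and to C2. At 1% of the stretch of the path in which the bonds change the electronic energy at B3LYP-D3(BJ)/def2-SVP in the gas phase is 1.1 kcal/mol above the complex of the two partners, with C7-C9 at 2.91 Å (bond order 0.08), C7-C2 at 2.68 Å (0.06).

Next comes the saddle point, the structure that settles the question of position. The transition state lies at 35% of the stretch of the path in which the bonds change. At 35% of the stretch of the path in which the bonds change the electronic energy at B3LYP-D3(BJ)/def2-SVP in the gas phase is 3.6 kcal/mol above the complex of the two partners, with C7-C9 at 2.55 Å (bond order 0.29), C7-C2 at 2.13 Å (0.29). Judged by how far the bond changes have come, the transition state is early. In the calculation, the climb to this structure comes out as a barrier of 3.6 kcal/mol in electronic energy above the complex of the two partners at B3LYP-D3(BJ)/def2-SVP in the gas phase. Beside it stands a barrier of 6.4 kcal/mol in electronic energy above the complex of the two partners at ωB97M-V/def2-TZVP//B3LYP-D3(BJ)/def2-SVP in the gas phase.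

The remaining question concerns the two new bonds at this structure. C7-C2 and C7-C9 are about equally far along at the transition state. The same two bonds can also be read over the whole stretch, each at the place where its change reaches its midpoint. C7-C2 is half changed at 47% of the stretch of the path in which the bonds change, and C7-C9 is half changed at 51% of that stretch. As for the form of the path, the path runs in one stage.

Attention then returns to the pair of distances from C7 to C9 and to C2, now at the close of the stretch. At 98% of the stretch of the path in which the bonds change the electronic energy at B3LYP-D3(BJ)/def2-SVP in the gas phase is 46.9 kcal/mol below the complex of the two partners, with C7-C9 at 1.69 Å (bond order 0.91), C7-C2 at 1.45 Å (1.01). At 98% of that stretch the path is not yet at its end: the energy there lies 20.2 kcal/mol above the minimum at the product end of the path. The step has a -67.1 kcal/mol reaction energy in electronic energy between the minima at the two ends of the path at B3LYP-D3(BJ)/def2-SVP in the gas phase.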